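`CC(C)[C@H:9](C)[CH2:8][N+:3](C)(C)[O-:4]`

What has to happen to the bonds? H9-O4 forms, H9-C9 breaks, C8-N3 breaks, and C9-C8 rises to a double bond. The reactant is `CC(C)[C@H:9](C)[CH2:8][N+:3](C)(C)[O-:4]`. N3 carries the positive formal charge, two methyl groups, O4 and C8, and O4 carries the negative one. C9 is joined to C8 and bears H9, a methyl group and an isopropyl group. On the product side stand `[CH2:8]=[C:9](C)C(C)C`, with C8 as its methylene end, and `CN(C)O`, which has neither formal charge.

Before trusting a barrier, a sceptic asks where its structures come from. The saddle point and the minima on both sides were optimised at B3LYP-D3(BJ)/def2-SVP in gas phase, and every other level here is a single point on those structures. How high is the barrier at the level of the optimisation? What do the two single points give? Any barrier needs its zero and its level named: barriers are counted from the reactant at its lowest located minimum; unless something else is named they are given in electronic energy, in the gas phase, at B3LYP-D3(BJ)/def2-SVP.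

For the optimised saddle point, the calculation finds an 18.7 kcal/mol barrier in electronic energy above the reactant at its lowest located minimum at B3LYP-D3(BJ)/def2-SVP in the gas phase. The first single point yields a 22.3 kcal/mol barrier in electronic energy above the reactant at its lowest located minimum at B3LYP-D3(BJ)/6-31G(d)//B3LYP-D3(BJ)/def2-SVP in the gas phase. The second single point yields a 21.2 kcal/mol barrier in electronic energy above the reactant at its lowest located minimum at B3LYP-D3(BJ)/def2-TZVP//B3LYP-D3(BJ)/def2-SVP in the gas phase.

A barrier leaves open where the two sides of the step lie relative to each other, and that has to be known too. What separates the reactant from the two product molecules? The level of the optimisation assigns a reaction energy of 3.3 kcal/mol in electronic energy between the separate, relaxed molecules of the two sides at B3LYP-D3(BJ)/def2-SVP in the gas phase. The first single point assigns a reaction energy of 6.2 kcal/mol in electronic energy between the separate, relaxed molecules of the two sides at B3LYP-D3(BJ)/6-31G(d)//B3LYP-D3(BJ)/def2-SVP in the gas phase. The second assigns a reaction energy of -0.1 kcal/mol in electronic energy between the separate, relaxed molecules of the two sides at B3LYP-D3(BJ)/def2-TZVP//B3LYP-D3(BJ)/def2-SVP in the gas phase.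

One question remains: how far does each single point stand from the level of the optimisation, and in which direction? Taking the barrier at the first single point, set against B3LYP-D3(BJ)/def2-SVP, B3LYP-D3(BJ)/6-31G(d)//B3LYP-D3(BJ)/def2-SVP raises the barrier, counted from the reactant at its lowest located minimum, by 3.6 kcal/mol, both in electronic energy in the gas phase. For the second single point, set against B3LYP-D3(BJ)/def2-SVP, B3LYP-D3(BJ)/def2-TZVP//B3LYP-D3(BJ)/def2-SVP raises the barrier, counted from the reactant at its lowest located minimum, by 2.5 kcal/mol, both in electronic energy in the gas phase. Outside that comparison, ωB97M-V/def2-TZVP, which benchmarks usually find more accurate, gives this step a barrier of 27.6 kcal/mol and a reaction energy of +3.2 kcal/mol on the same geometries. In electronic energy the step is therefore uphill, not downhill.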